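Question: for the step `C[SiH:2](C)[O:5]/[CH:6]=[CH:9]\[CH:4]=[N:1]\c1ccc(C#N)cc1>>C[SiH:2](C)[N:1](c1ccc(C#N)cc1)/[CH:4]=[CH:9]\[CH:6]=[O:5]`, how long are the two changing silicon bonds at the transition state, where does that transition state stand on the path, and how high is the barrier?

The forecaster thought that the silicon could bridge the two ends of the chain. The step drawn here, read from left to right, is a 1,5-shift of a silyl group from oxygen to nitrogen. The chain runs O5, C6, C9, C4, N1, and the dimethylsilyl group sits on O5 in the reactant. The aryl ring with its cyano group stands on N1. N1-Si2 forms and O5-Si2 breaks. C4-C9 and C6-O5 rise to double bonds, while N1-C4 and C9-C6 drop to single bonds.

The forecaster pictured a roughly pentacoordinate silicon between O5 and N1. It reasoned that the oxygen-silicon bond would be the stronger of the two silicon bonds. It also reasoned that the cyano group would weaken N1 as a donor toward silicon. The forecaster judged that these costs would push the transition state toward the product side. It argued that the cyclic shifting of bonds would keep the transition state balanced, and it concluded that the transition state would be central. The forecaster expected the oxygen-silicon bond to be stretched well beyond its normal length. It expected the nitrogen-silicon bond to be still long, and it expected this forming bond to stay the longer of the two. The forecaster reasoned that the deactivated nitrogen and the lost oxygen-silicon bond would add cost to the barrier.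

Take the forming bond. The calculation has N1-Si2 measuring 1.86 Å at the product end of the path. The optimised saddle point has N1-Si2 measuring 2.10 Å at the transition state. The forecast of 2.10 Å for N1-Si2 was exactly right, which counts as a hit.

Now the breaking bond. The path opens with O5-Si2 measuring 1.72 Å at the reactant end of the path. The computed saddle point carries O5-Si2 measuring 1.89 Å at the transition state. On this bond, the forecast of 1.95 Å for O5-Si2 was 0.06 Å too long, which counts as a hit.

The next question is how the electrons and bonds stand at the saddle point. For this, the bond orders are of Wiberg's kind, in the IAO basis and the charges are IAO charges, at B3LYP-D3(BJ)/def2-SVP. The charges open with Si2 with a charge of 1.15 e at the reactant end of the path and O5 with a charge of -0.52 e. They continue with Si2 with a charge of 1.07 e at the transition state and O5 with a charge of -0.48 e. For the nitrogen, the path has N1 with a charge of -0.29 e at the reactant end of the path and N1 with a charge of -0.29 e at the transition state.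

The two silicon bonds appear at the saddle point as N1-Si2 with a bond order of 0.46 and O5-Si2 with a bond order of 0.47. The chain holds C4-C9 with a bond order of 1.31 and C6-O5 with a bond order of 1.37. Beside them stand N1-C4 with a bond order of 1.54 and C9-C6 with a bond order of 1.45. N1-Si2 has made 61% of its change in bond order, and O5-Si2 has made 39% of its change in bond order. On average the two forming and breaking bonds stand at 50% of their change in bond order, with a synchronicity of 0.78 at the transition state. For the position along the path, the blind forecast that the transition state would be central holds: this is a central transition state.

That leaves the energy. Energies are given in electronic energy at ωB97M-V/def2-TZVP//B3LYP-D3(BJ)/def2-SVP in the gas phase, unless something else is named, and a barrier is counted from the minimum at the reactant end of the path. The step as drawn comes with a 3.2 kcal/mol reaction energy in electronic energy between the minima at the two ends of the path at ωB97M-V/def2-TZVP//B3LYP-D3(BJ)/def2-SVP in the gas phase. For the climb to the saddle point, the calculation gives a barrier in electronic energy above the minimum at the reactant end of the path at ωB97M-V/def2-TZVP//B3LYP-D3(BJ)/def2-SVP in the gas phase that comes to 7.3 kcal/mol. The blind forecast of 27.0 kcal/mol for the barrier in electronic energy above the minimum at the reactant end of the path at ωB97M-V/def2-TZVP//B3LYP-D3(BJ)/def2-SVP in the gas phase was 19.7 kcal/mol too high.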